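`COC[C:9](=[O:6])[CH:2]=[C:5]=[O:7].C[CH:3]=[O:1]>>COC[C:9]1=[CH:2][C:5](=[O:7])[O:1][C@H:3](C)[O:6]1`

`COC[C:9](=[O:6])[CH:2]=[C:5]=[O:7].FC(F)(F)[CH:3]=[O:1]>>COC[C:9]1=[CH:2][C:5](=[O:7])[O:1][C@H:3](C(F)(F)F)[O:6]1`

One class holds both reactions shown: taken from left to right as drawn, either one is a [4+2] cycloaddition of an alpha-oxoketene with a carbonyl compound to a 1,3-dioxin-4-one.

The single change between the two reactions is one group: a methyl group in the methyl member, a trifluoromethyl group in the trifluoromethyl member. Two molecules stand on the left-hand side of each reaction. One is the alpha-oxoketene, the same in both members: C9 carries O6 as a carbonyl oxygen and is joined to C2, C2 is doubly bonded to C5, and C5 is doubly bonded to O7. The other is an aldehyde, acetaldehyde in the methyl member and trifluoroacetaldehyde in the trifluoromethyl member, with C3 doubly bonded to O1. One molecule with a six-membered ring stands on the right-hand side. Two bonds form in both members, O6-C3 and C5-O1, and the ring runs through C9, C2, C5, O1, C3 and O6. C3-O1 drops to a single bond, and so do O6-C9 and C2-C5. C9-C2 rises to a double bond. The varied group is bonded directly to C3, an atom whose bonds change: on the left-hand side C3 is the aldehyde carbon, on the right-hand side the ring carbon between O1 and O6.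

A difference of 1.0 kcal/mol or less is too close to call; above that, the lower reaction energy is the more negative or less positive one; the structures of reactants and products were optimised once, at B3LYP-D3(BJ)/def2-SVP, and both levels use them; only the level changes; the reaction energies stay electronic and in the gas phase; either member's reaction energy is a difference between the separate, relaxed molecules of the two sides: right-hand side less left-hand side. The methyl member has a reaction energy of -30.5 kcal/mol at B3LYP-D3(BJ)/def2-SVP, the trifluoromethyl member one of -32.1 kcal/mol; the two differ by 1.6 kcal/mol, with the trifluoromethyl member the lower. At B3LYP-D3(BJ)/def2-TZVP the methyl member shows a reaction energy of -23.9 kcal/mol, the trifluoromethyl member one of -24.9 kcal/mol; the two differ by 1.0 kcal/mol: too close to call. On paper, the trifluoromethyl member's reaction forwards and the methyl member's backwards add up to an exchange, whose energy is the trifluoromethyl member's reaction energy less the methyl member's. Putting B3LYP-D3(BJ)/def2-TZVP in place of B3LYP-D3(BJ)/def2-SVP shifts the methyl member's reaction energy by +6.6 kcal/mol and the trifluoromethyl member's by +7.2 kcal/mol: the difference goes from -1.6 kcal/mol to -1.0 kcal/mol, a change of 0.6 kcal/mol. Within the class (824 counted pairs from 468 reactions), 0.5 kcal/mol is the median size of a difference's change, 7.5 kcal/mol that of a reaction energy's shift; in eight pairs out of ten the change is 1.0 kcal/mol or less; of 551 pairs with a lower member at B3LYP-D3(BJ)/def2-SVP, that member is still the lower at B3LYP-D3(BJ)/def2-TZVP in 502, the other one in none, and the call is too close in 49; this pair is part of that count. In the case of one more pair from this class, the difference at B3LYP-D3(BJ)/def2-SVP serves as the estimate at B3LYP-D3(BJ)/def2-TZVP, to within 1.0 kcal/mol eight times out of ten; the ranking is kept in 502 of 551 ranked pairs; one reaction energy alone shifts by 7.5 kcal/mol in the median, at least double the 0.5 kcal/mol of a difference; agreement between the two settings is counted; the accuracy of either level is a separate matter. This pair: a change of 0.6 kcal/mol in the difference, within the 1.0 kcal/mol that covers eight pairs in ten; the ranking that can be given at B3LYP-D3(BJ)/def2-SVP, with the trifluoromethyl member lower, is too close to call at B3LYP-D3(BJ)/def2-TZVP.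

How often such an estimate holds was counted on some computed cases of the class; for further cases it may hold less often.

For steps of this kind the more reliable ωB97M-V/def2-TZVP puts the reaction energy about 6 kcal/mol lower than B3LYP-D3(BJ)/def2-TZVP does.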